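Look at the bonds you have to make and break in `C/[CH:3]=[CH:4]/[CH:7]=[CH:1]/C.C1CC[C:5](=[S:9])C1>>C[C@@H:3]1[CH:4]=[CH:7][C@H:1](C)[S:9][C:5]12CCCC2`: C3-C5 and C1-S9 have to form, and no bond is drawn as breaking outright. The step drawn here, read from left to right, is a hetero-Diels-Alder reaction of a diene with a thiocarbonyl compound. What are the two molecules? The diene is `C/[CH:3]=[CH:4]/[CH:7]=[CH:1]/C`, a chain of four carbons in which C3-C4 and C7-C1 are drawn double and C4-C7 is drawn single. Each end of that chain, C3 and C1, carries one methyl group and one hydrogen, and both double bonds are drawn trans. The thiocarbonyl compound is `[S:9]=[C:5]1CCCC1`: C5 is a member of a five-membered carbon ring, and it bears S9 through a double bond. What must happen to the old bonds? C3-C4, C7-C1 and C5-S9 each drop to a single bond, and C4-C7 rises to a double bond. And what is new in the product `C[C@@H:3]1[CH:4]=[CH:7][C@H:1](C)[S:9][C:5]12CCCC2`? A six-membered ring closes through C3, C4, C7, C1, S9 and C5, and C5 is now the spiro atom that this ring shares with the five-membered ring. C3 and C1 are now stereocentres, each with its methyl group. The two barriers told here count from the separated molecules; in this class two molecules meet at the saddle point; all at B3LYP-D3(BJ)/def2-SVP in the gas phase, the geometries and harmonic frequencies too. At absolute zero the vibrations still hold energy, the zero-point energy; its change up to the saddle point corrects the electronic barrier. This step's barrier: 10.7 kcal/mol in electronic energy, 12.7 kcal/mol with zero-point energy; the correction is +2.0 kcal/mol. The median of the corrections over 148 counted steps of this class is +1.4 kcal/mol; between +0.9 kcal/mol and +1.8 kcal/mol lie four of five; the step told here lies over that range. Add 1.4 kcal/mol to a further step's electronic barrier to estimate its barrier with zero-point energy; of the class's counted steps at least four in five lay within the margin, 0.5 kcal/mol. This step's own sum, 12.1 kcal/mol, misses the computed 12.7 kcal/mol by 0.6 kcal/mol: outside the margin.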